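Let us read the board together: `CN[C@H](CC[C@@H](NC)c1c(Cl)cc(OC[CH:5]=[CH2:4])[c:9]c1Cl)c1c(Cl)cc(O)cc1Cl>>CN[C@H](CC[C@@H](NC)c1c(Cl)cc2[c:9](c1Cl)[CH2:4][CH:5]CO2)c1c(Cl)cc(O)cc1Cl`. C9 is the ring carbon with the open valence, and it carries no hydrogen. On one side of it stands a ring carbon bearing chlorine; on the other, the ring carbon bearing the oxygen of the allyl group. That oxygen is joined to a methylene group, the methylene group is joined to C5, and C5 is doubly bonded to C4, the terminal methylene carbon. The long chain with its two methylamino groups hangs on the ring carbon between the two chlorine-bearing carbons.

The change drawn is a closure of a six-membered ring by an aryl radical at an allyl group.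

What has to change? C4-C9 forms, and C4-C5 becomes single. No bond breaks as drawn. In the product, the open valence stands on C5.

How close do C4 and C9 come at the saddle point, and how much of the double bond is given up there? For comparison, the allyl double bond shows C4-C5 at 1.32 Å at the reactant end of the path. The optimised saddle point has C4-C9 measuring 2.35 Å in the transition structure, beside C4-C5 of length 1.34 Å at the saddle point. Both bonds are drawn single on the right-hand side, and the calculation returns a C4-C9 length of 1.51 Å at the product end of the path and C4-C5 measuring 1.48 Å at the product end.

What is the barrier, and where does the step land? Now the energies: the zero is the path's first minimum, in gas-phase free energy (1 atm, 298 K, low modes after Grimme). The neural network potential OrbMol v2 produced both energies and geometries. The ring closure faces a 4.4 kcal/mol barrier. For the step as a whole we have a -39.8 kcal/mol reaction energy, between the path's two minima. The barrier rests on one initial conformer. The potential aims to copy ωB97M-V in def2-TZVPD.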